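Let us put `C=[C:6]1O[CH:3]=[C:8]=[CH:5][C:9]1=C` on the board and read what is drawn. It is a ring of six atoms, one of them oxygen. C6 sits next to that oxygen and carries a methylene group outside the ring. Its neighbour C9 carries a second methylene group. On the other side of the oxygen stands C3, a carbon with one hydrogen, drawn with a double bond to C8. C8 has no hydrogen and is drawn with a double bond to C5 as well, and C5 is joined to C9.

Now the other end of the step, `C=[C-:6]/[O+]=[CH:3]\[C:8]1=[CH:5][C:9]1=C`. C9-C8 forms, and with C5 between those two atoms a ring of three carbons closes. C6-C9 breaks, so the old ring opens. C6 stays on the oxygen and keeps its methylene group, drawn with a negative formal charge, while the oxygen is drawn positive and doubly bonded to C3. C3-C8 drops to a single bond. C9 keeps its methylene group on the small ring.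

At the saddle point the reacting atoms form a ring of five atoms. That saddle point, and the minima on both sides of it, were optimised at B3LYP-D3(BJ)/def2-SVP; every other level is a single point on those geometries.

What is open? How high is the climb for trading one carbon-carbon bond for another in this way? And how much does the answer move when we change the level?

Before any energy goes on the board we fix the convention: unless something else is named, an energy here is an electronic energy at B3LYP-D3(BJ)/def2-SVP in the gas phase, and a barrier is counted from the minimum at the reactant end of the path.

We take the shifts before the barriers themselves, beginning with the same name without its dispersion term: set against B3LYP-D3(BJ)/def2-SVP, B3LYP/def2-SVP//B3LYP-D3(BJ)/def2-SVP moves the barrier, counted from the minimum at the reactant end of the path, by 0.5 kcal/mol, which counts as about the same, both in electronic energy in the gas phase. Next on our list, set against B3LYP-D3(BJ)/def2-SVP, M06-2X/def2-TZVP//B3LYP-D3(BJ)/def2-SVP moves the barrier, counted from the minimum at the reactant end of the path, by 0.9 kcal/mol, which counts as about the same, both in electronic energy in the gas phase. For the third one, set against B3LYP-D3(BJ)/def2-SVP, ωB97M-V/def2-TZVP//B3LYP-D3(BJ)/def2-SVP raises the barrier, counted from the minimum at the reactant end of the path, by 3.3 kcal/mol, both in electronic energy in the gas phase.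

Now the barriers, in the same order of levels: on the geometries optimised at B3LYP-D3(BJ)/def2-SVP, the saddle point's and those of the minima on both sides, the barrier in electronic energy above the minimum at the reactant end of the path in the gas phase comes to 77.5 kcal/mol at B3LYP-D3(BJ)/def2-SVP, 77.0 kcal/mol at B3LYP/def2-SVP, 76.6 kcal/mol at M06-2X/def2-TZVP and 80.8 kcal/mol at ωB97M-V/def2-TZVP.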